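Two ketenes, each with two groups on its outer carbon: a methyl and an isopropyl group on one, a methyl group and a fluorine on the other. As drawn: `CC(C(C)C)=[C:9]=[O:4].C[C:5](F)=[C:8]=O>>C/C(C(C)C)=[C:9]1/[O:4][C:8](=O)[C@:5]1(C)F`. In the isopropyl ketene, C9 is the central carbon and O4 its oxygen. The carbon bearing the methyl and the isopropyl group stands next to C9 and carries no label. In the fluorine ketene the labels fall the other way round: C5 is the outer carbon, bearing the methyl group and the fluorine directly, and C8 is the central carbon, whose oxygen carries no label. One partner brings its carbon-oxygen double bond to the reaction, the other its carbon-carbon double bond.

Now the product. It holds a four-membered ring of three carbons and one oxygen. Going round that ring you meet C9, O4, C8 and C5, and then C9 again. C5-C9 forms, a new bond between the outer carbon of the fluorine ketene and the central carbon of the other partner. C8-O4 forms too, joining the central carbon of the fluorine ketene to the oxygen of the isopropyl ketene. In the same step, C5-C8 drops to a single bond, and C9-O4 drops to a single bond. No atom leaves: everything in the two ketenes is still there in the product.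

The carbon-carbon double bond of the isopropyl ketene stays, and now stands outside the ring at C9, with the methyl and the isopropyl group on its other carbon. The oxygen on C8 stays a carbonyl oxygen. With O4 on the same carbon, that makes a ring ester. C5 keeps its methyl group and its fluorine, and its other two neighbours are now C8 and C9. Those four groups all differ, and the product is drawn as one configuration at this centre.

How high is the barrier to this step?

Energies are electronic, at B3LYP-D3(BJ)/def2-SVP; the barrier is counted from the complex of the two partners; each number in a solvent rests on single points at the gas-phase geometries and is set against the gas phase; 0.5 kcal/mol or less counts as about the same. For this pair the calculation finds a barrier of 19.3 kcal/mol in the gas phase. In acetonitrile the barrier moves down 0.4 (conductor-like model) and down 0.4 (SMD), in toluene down 0.2 and down 0.2, in kcal/mol: all four lie within 0.5 and count as about the same as in the gas phase. Charges are IAO charges. The labelled atoms as drawn are C5 and C8 of the fluorine ketene and C9 and O4 of the isopropyl ketene; at them C5-C9 and C8-O4 form, and C5-C8 and C9-O4 each drop to a single bond. Signs aside, the labelled atoms bear 0.18 e more charge at the transition state than at the reactant end of the path. In every 100 of the 2,962 steps computed alike whose labelled atoms bear over 0.10 e more charge, signs aside, at the transition state, acetonitrile in the conductor-like model lowers the barrier in 71, raises it in 9 and leaves it about the same in 20: this step belongs to the 20 with about the same barrier; in SMD acetonitrile leaves this step's barrier about the same.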